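`CC[C-:8]([N+:6](C)=[CH2:10])/[CH:9]=[C:5](/C)[CH3:1]`

A: The bonds at stake are those to H1, a hydrogen that starts on C1 in `CC[C-:8]([N+:6](C)=[CH2:10])/[CH:9]=[C:5](/C)[CH3:1]>>CC/[C:8]([N:6](C)[CH3:10])=[CH:9]/[C:5](C)=[CH2:1]`: H1-C1 breaks and H1-C10 forms.

B: And along the chain?

A: C1-C5 rises to a double bond, C5-C9 drops to a single bond, C9-C8 rises to a double bond and N6-C10 drops to a single bond.

B: Which groups sit on or next to the reacting atoms?

A: C1 is a methyl carbon on C5, and C5 carries a second methyl group. C10 is the methylene end on N6, which has the positive formal charge and a methyl group. C8, bonded to N6, has the negative formal charge and an ethyl group.

B: What class of step is this, as drawn?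

A: As drawn, from left to right, this step is a [1,6] shift of hydrogen from a methyl group, cis to the dipole on the far carbon of the vinyl group, to the methylene end of a vinyl azomethine ylide, giving an N-methyl-1-aminodiene.

B: How long are the two bonds to H1 at the transition state?

A: The optimised structure has 1.53 Å for H1-C10 and 1.28 Å for H1-C1 at the transition state. For reference, the two ends of the step hold H1-C1 at 1.12 Å at the reactant end of the path and H1-C10 at 1.11 Å at the product end of the path.

B: Which of the two has come further in bond order?

A: By bond order is meant the Wiberg bond order in the IAO basis, by charge the IAO charge, at B3LYP-D3(BJ)/def2-SVP. Here the calculation finds an H1-C10 bond order of 0.35 at the transition state and an H1-C1 bond order of 0.58. H1-C10 has covered 33% of the way to its product bond order, and H1-C1 has covered 35% of the way to its product bond order. At the transition state, H1-C1 and H1-C10 are about equally far along.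

B: And the bonds of the chain?

A: The same structure has a C1-C5 bond order of 1.26 at the transition state and a C9-C8 bond order of 1.35. Beside them stand a C5-C9 bond order of 1.47 and an N6-C10 bond order of 1.21.

B: Does the charge on H1 shift between the reactant end and the transition state?

A: The calculation has H1 with a charge of 0.13 e at the reactant end of the path and H1 with a charge of 0.14 e at the transition state. The receiving carbon has C10 with a charge of -0.36 e at the reactant end of the path and C10 with a charge of -0.32 e at the transition state.

B: Where does the transition state lie between reactant and product?

A: This is an early transition state, and the path has a single stage.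

B: How high is the barrier?

A: Unless something else is named, barriers are counted from the reactant at its lowest located minimum and given in electronic energy, in the gas phase, at ωB97X-D/def2-SVP//B3LYP-D3(BJ)/def2-SVP. The step has a barrier that comes to 5.3 kcal/mol in electronic energy above the reactant at its lowest located minimum at ωB97X-D/def2-SVP//B3LYP-D3(BJ)/def2-SVP in the gas phase.

B: Does a surrounding medium move that barrier?

A: Going from the gas phase to the SMD (solvation model based on density) continuum model of acetonitrile at B3LYP-D3(BJ)/def2-SVP, in electronic energy, moves the barrier, counted from the reactant at its lowest located minimum, by 0.7 kcal/mol: the two values count as about the same.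

B: Where does the step end?

A: It ends with a reaction energy of -24.2 kcal/mol in electronic energy between the reactant and the product, each at its lowest located minimum at ωB97X-D/def2-SVP//B3LYP-D3(BJ)/def2-SVP in the gas phase.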